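Begin with what is drawn: `C/[N+:7]([O-:5])=[CH:3]/C1CC1.COC(=O)OC[C:8]#[CH:6]>>COC(=O)OC[C:8]1=[CH:6][C@H:3](C2CC2)[N:7](C)[O:5]1`. C3 bears a cyclopropyl group and one hydrogen. N7 bears a methyl group and O5. On the other partner, C6 is the terminal alkyne carbon with its hydrogen, and C8 holds a methylene group that links it through oxygen to a methyl carbonate. What must change can be read off as well. C3-C6 and O5-C8 are new bonds, C3-N7 drops to a single bond, and C6-C8 drops to a double bond. The product holds a ring of five atoms.

The step drawn here, read from left to right, is a 1,3-dipolar cycloaddition of a nitrone to an alkyne.

What would the climb to that product cost, and what would the descent return? The forecaster reasoned that the linear alkyne would have to bend on the way to the transition state. It thought the nitrone would have to distort from planarity as well. It reasoned that these demands would make the addition slower than that of an alkene. The forecaster expected the overall reaction to run strongly downhill. It reasoned that the charge separation of the nitrone would vanish in the product.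

A careful reader stops here and asks what the word barrier refers to. One saddle point can carry several numbers, and the terms have to be fixed before any of them means anything. To fix them, unless something else is named, an energy here is an electronic energy at ωB97M-V/def2-TZVP on geometries from B3LYP-D3(BJ)/def2-SVP in the gas phase and a barrier is counted from the separated molecules.

How high, then, is the bare electronic climb? The calculation gives a 9.9 kcal/mol barrier at ωB97M-V/def2-TZVP//B3LYP-D3(BJ)/def2-SVP in the gas phase, in electronic energy, above the separated molecules. Concerning that height, the blind forecast of 18.0 kcal/mol for the barrier in electronic energy above the separated molecules at ωB97M-V/def2-TZVP//B3LYP-D3(BJ)/def2-SVP in the gas phase came out 8.1 kcal/mol too high.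

What happens once the vibrations keep their zero-point motion? The answer is a 10.9 kcal/mol barrier at ωB97M-V/def2-TZVP//B3LYP-D3(BJ)/def2-SVP in the gas phase, in electronic energy with zero-point energy, above the separated molecules.

The enthalpy of activation is the difference in enthalpy between the transition state and the separated molecules, the heat taken up in reaching the saddle point at constant pressure. For this step that quantity appears as a 10.4 kcal/mol barrier at ωB97M-V/def2-TZVP//B3LYP-D3(BJ)/def2-SVP in the gas phase, in enthalpy, above the separated molecules.

Free energy is the next thing to test, and it has choices of its own to examine. The harmonic treatment yields a 23.8 kcal/mol barrier at ωB97M-V/def2-TZVP//B3LYP-D3(BJ)/def2-SVP in the gas phase, in free energy (harmonic, 1 atm), above the separated molecules. Treating the low modes after Grimme yields a 24.7 kcal/mol barrier at ωB97M-V/def2-TZVP//B3LYP-D3(BJ)/def2-SVP in the gas phase, in free energy (low modes after Grimme, 1 atm), above the separated molecules. What remains to ask about is the standard state. Here the two treatments yield a 21.9 kcal/mol barrier at ωB97M-V/def2-TZVP//B3LYP-D3(BJ)/def2-SVP in the gas phase, in free energy (harmonic, 1 M), above the separated molecules and a 22.8 kcal/mol barrier at ωB97M-V/def2-TZVP//B3LYP-D3(BJ)/def2-SVP in the gas phase, in free energy (low modes after Grimme, 1 M), above the separated molecules.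

Where does the step lead? The geometry level reports a reaction energy of -39.2 kcal/mol at B3LYP-D3(BJ)/def2-SVP in the gas phase, in electronic energy, between the minima at the two ends of the path. The same path also carries a reaction energy of -43.9 kcal/mol at ωB97M-V/def2-TZVP//B3LYP-D3(BJ)/def2-SVP in the gas phase, in electronic energy, between the minima at the two ends of the path. The step has a reaction energy of -52.7 kcal/mol at ωB97M-V/def2-TZVP//B3LYP-D3(BJ)/def2-SVP in the gas phase, in electronic energy, between the separate, relaxed molecules of the two sides. The blind forecast of -45.0 kcal/mol for the reaction energy in electronic energy between the separate, relaxed molecules of the two sides at ωB97M-V/def2-TZVP//B3LYP-D3(BJ)/def2-SVP in the gas phase came out 7.7 kcal/mol too high.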